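A first thought on seeing the structures goes to what the arrow demands: `[CH2:4]=[N+:7]=[N-:1].COC(OC)[C:6]1=[CH:9]CCC1>>COC(OC)[C@@:6]12CCC[C@@H:9]1[CH2:4][N:7]=[N:1]2`. As drawn, from left to right, this step is a 1,3-dipolar cycloaddition of a diazo compound to an alkene. In the labels of the drawing, partner A is `[CH2:4]=[N+:7]=[N-:1]`, which bears N1, C4 and N7, and partner B is `COC(OC)[C:6]1=[CH:9]CCC1`, which bears C6 and C9. C6 carries the dimethoxymethyl group and belongs to the five-membered ring of partner B. C9 stands at the other end of the ring double bond and carries one hydrogen. C4-C9 and N1-C6 form, and a second five-membered ring closes on C6 and C9.

The forecaster judged C6 to be the more substituted alkene carbon because it carried the dimethoxymethyl group. The forecaster pictured C4 as the nucleophilic end of partner A and expected it to bond readily to C9. The C4-C9 distance should then be the shorter of the two at the transition state. The forecaster reasoned that the dimethoxymethyl group would press against the approaching nitrogen and stretch N1-C6. For the barrier, the forecaster reasoned that the locked ring of partner B would activate the alkene somewhat. The forecaster argued that the dimethoxymethyl group would add to the cost of approach. The oxygens should perturb the electronics only weakly, since they stood one carbon away from the alkene. The forecaster assumed a strongly exothermic step, and it concluded that the transition state would be early.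

The calculation locates a saddle point with a single imaginary frequency of 460i cm-1, and the path runs in one stage. At this transition state the reacting atoms form a ring of five atoms. The carbon end of the new ring has C4-C9 at 2.24 Å at the transition state. The forecast of 2.15 Å for C4-C9 came out 0.09 Å too short, which counts as a hit. At the nitrogen end the structure has N1-C6 at 2.34 Å. The forecast of 2.45 Å for N1-C6 came out 0.11 Å too long, which counts as a hit. For scale, the finished ring has C4-C9 at 1.54 Å at the product end of the path and N1-C6 at 1.50 Å. The motion across the saddle point divides between the two new bonds: C4-C9 makes up 68% of the stretching of the two forming bonds in the imaginary mode, and N1-C6 makes up 32% of the stretching of the two forming bonds in the imaginary mode.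

The electrons come next, and by bond order is meant the Wiberg bond order in the IAO basis, at B3LYP-D3(BJ)/def2-SVP. The bond order of C4-C9 at the transition state, 0.34, is larger than that of N1-C6, 0.25. Within the partners themselves the saddle point has a C4-N7 bond order of 1.31 at the transition state, a C9-C6 bond order of 1.54 and an N7-N1 bond order of 2.28. Measured against both ends of the path, C4-C9 stands at 35% of its change in bond order, and N1-C6 stands at 26% of its change in bond order. The two forming bonds have made 31% of their change in bond order on average. The structure carries a synchronicity of 0.87 at the transition state. As to where the saddle point lies, the blind forecast that the transition state would be early holds: the transition state is early.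

Then the energies. What follows is electronic energy at ωB97M-V/def2-TZVP on geometries from B3LYP-D3(BJ)/def2-SVP in the gas phase, with each barrier counted from the separated molecules, wherever nothing else is named. Bending each partner into its saddle-point shape has a price: the electronic distortion energy of partner B at B3LYP-D3(BJ)/def2-SVP in the gas phase, 7.4 kcal/mol, is smaller than that of partner A, 17.9 kcal/mol. Against this price stands an electronic interaction energy of -15.1 kcal/mol between the two distorted partners at the transition state at B3LYP-D3(BJ)/def2-SVP in the gas phase. The frontier orbitals of partner A are the HOMO of partner A at -6.1 eV at B3LYP-D3(BJ)/def2-SVP and the LUMO of partner A at -1.4 eV at B3LYP-D3(BJ)/def2-SVP. Those of partner B are the HOMO of partner B at -6.5 eV at B3LYP-D3(BJ)/def2-SVP and the LUMO of partner B at 0.4 eV at B3LYP-D3(BJ)/def2-SVP. Paired across the two molecules, the gap from the HOMO of partner A to the LUMO of partner B at B3LYP-D3(BJ)/def2-SVP, 6.5 eV, is larger than the gap from the HOMO of partner B to the LUMO of partner A at B3LYP-D3(BJ)/def2-SVP, 5.1 eV. The step as a whole has a reaction energy that comes to -42.7 kcal/mol between the separate, relaxed molecules of the two sides, in electronic energy at ωB97M-V/def2-TZVP//B3LYP-D3(BJ)/def2-SVP in the gas phase. A first value for the climb is a 10.3 kcal/mol barrier above the separated molecules, in electronic energy at B3LYP-D3(BJ)/def2-SVP in the gas phase. The reference value is a 14.3 kcal/mol barrier above the separated molecules, in electronic energy at ωB97M-V/def2-TZVP//B3LYP-D3(BJ)/def2-SVP in the gas phase. The blind forecast of 19.0 kcal/mol for the barrier in electronic energy above the separated molecules at ωB97M-V/def2-TZVP//B3LYP-D3(BJ)/def2-SVP in the gas phase came out 4.7 kcal/mol too high.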